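How high is the barrier of this step, when one saddle point can apparently be quoted as several different numbers?

Let us begin with the drawing, and leave the energies for a moment: `C[S:7]CC1CCCC1.C[CH2:6][Cl:4]>>C[S@+:7](CC1CCCC1)[CH2:6]C.[Cl-:4]`. S7 carries two carbon groups, a methyl group and a methylene that leads on to a ring. That ring is a cyclopentane, with five carbons. C6 is a methylene bearing a methyl group and Cl4. Both partners on the left are neutral as drawn. On the right, S7 carries three carbon groups and a positive charge, and chloride stands alone with a negative charge. Two bonds change: S7-C6 forms, and C6-Cl4 breaks.

As drawn, from left to right, this step is a bimolecular alkylation of a sulfide by an alkyl halide to a sulfonium salt.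

Now, what might someone expect from these structures alone? A forecaster tried exactly that. The forecaster judged attack at the primary carbon C6 to be easy. It thought the soft sulfur well matched to a saturated carbon. The forecaster reasoned that chloride as a moderate leaving group would keep the barrier up. It expected a barrier typical of a neutral sulfide attacking a primary alkyl chloride in a polar solvent. The forecaster reasoned that the step would create charge from two neutral partners. It expected the polar continuum to stabilise the ions strongly. It still expected the reaction energy to be uphill.

Before any energy, we need one convention: unless something else is named, an energy here is an electronic energy at ωB97M-V/def2-TZVP on geometries from B3LYP-D3(BJ)/ma-def2-SVP (with p functions on hydrogen) in a conductor-like polarizable continuum model of acetonitrile, and a barrier is counted from the separated molecules; the geometries were optimised in that medium too. On that footing, the calculation arrives at a barrier of 21.7 kcal/mol in electronic energy above the separated molecules at ωB97M-V/def2-TZVP//B3LYP-D3(BJ)/ma-def2-SVP (with p functions on hydrogen) in a conductor-like polarizable continuum model of acetonitrile. On the height of the saddle point, the blind forecast of 26.0 kcal/mol for the barrier in electronic energy above the separated molecules at ωB97M-V/def2-TZVP//B3LYP-D3(BJ)/ma-def2-SVP (with p functions on hydrogen) in a conductor-like polarizable continuum model of acetonitrile lies 4.3 kcal/mol over the calculated value.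

Here your question really starts, so let us walk from one kind of energy to the next. Zero-point energy comes first, and with it the step shows a barrier of 21.4 kcal/mol in electronic energy with zero-point energy above the separated molecules at ωB97M-V/def2-TZVP//B3LYP-D3(BJ)/ma-def2-SVP (with p functions on hydrogen) in a conductor-like polarizable continuum model of acetonitrile. Enthalpy comes next, with a barrier of 21.9 kcal/mol in enthalpy above the separated molecules at ωB97M-V/def2-TZVP//B3LYP-D3(BJ)/ma-def2-SVP (with p functions on hydrogen) in a conductor-like polarizable continuum model of acetonitrile. Free energy then brings a barrier of 31.1 kcal/mol in free energy (harmonic, 1 atm) above the separated molecules at ωB97M-V/def2-TZVP//B3LYP-D3(BJ)/ma-def2-SVP (with p functions on hydrogen) in a conductor-like polarizable continuum model of acetonitrile. A different treatment of the low modes yields a barrier of 32.9 kcal/mol in free energy (low modes after Grimme, 1 atm) above the separated molecules at ωB97M-V/def2-TZVP//B3LYP-D3(BJ)/ma-def2-SVP (with p functions on hydrogen) in a conductor-like polarizable continuum model of acetonitrile.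

One term needs a word of explanation. A standard state says at which reference concentration, or which pressure of an ideal gas, each dissolved species is counted when its free energy is quoted.

With the molar reference, the harmonic route arrives at a barrier of 29.2 kcal/mol in free energy (harmonic, 1 M) above the separated molecules at ωB97M-V/def2-TZVP//B3LYP-D3(BJ)/ma-def2-SVP (with p functions on hydrogen) in a conductor-like polarizable continuum model of acetonitrile. The low-mode route on that reference arrives at a barrier of 31.0 kcal/mol in free energy (low modes after Grimme, 1 M) above the separated molecules at ωB97M-V/def2-TZVP//B3LYP-D3(BJ)/ma-def2-SVP (with p functions on hydrogen) in a conductor-like polarizable continuum model of acetonitrile.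

Now hold the structures still and change the method instead. Keeping the structures of the saddle point and of the minima on both sides as B3LYP-D3(BJ)/ma-def2-SVP (with p functions on hydrogen) gave them, the barrier in electronic energy above the separated molecules in a conductor-like polarizable continuum model of acetonitrile is 13.1 kcal/mol at B3LYP-D3(BJ)/ma-def2-SVP (with p functions on hydrogen), 15.4 kcal/mol at B3LYP-D3(BJ)/def2-TZVP, 22.4 kcal/mol at M06-2X/def2-TZVP, 18.9 kcal/mol at PBE0-D3(BJ)/def2-TZVP and 21.7 kcal/mol at ωB97M-V/def2-TZVP.

The medium remains as the last thing to vary. Starting with the medium of the geometry, going from the gas phase to a conductor-like polarizable continuum model of acetonitrile at B3LYP-D3(BJ)/ma-def2-SVP (with p functions on hydrogen), both on the geometries optimised in a conductor-like polarizable continuum model of acetonitrile, in electronic energy, lowers the barrier, counted from the separated molecules, by 10.2 kcal/mol. Alongside it, going from the gas phase to a conductor-like polarizable continuum model of dichloromethane at B3LYP-D3(BJ)/ma-def2-SVP (with p functions on hydrogen), both on the geometries optimised in a conductor-like polarizable continuum model of acetonitrile, in electronic energy, lowers the barrier, counted from the separated molecules, by 9.1 kcal/mol. Likewise, going from the gas phase to a conductor-like polarizable continuum model of water at B3LYP-D3(BJ)/ma-def2-SVP (with p functions on hydrogen), both on the geometries optimised in a conductor-like polarizable continuum model of acetonitrile, in electronic energy, lowers the barrier, counted from the separated molecules, by 10.5 kcal/mol.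

That leaves the place where the step leads. The path has a reaction energy in electronic energy between the minima at the two ends of the path at B3LYP-D3(BJ)/ma-def2-SVP (with p functions on hydrogen) in a conductor-like polarizable continuum model of acetonitrile that comes to -11.0 kcal/mol. The step also has a reaction energy in electronic energy between the minima at the two ends of the path at ωB97M-V/def2-TZVP//B3LYP-D3(BJ)/ma-def2-SVP (with p functions on hydrogen) in a conductor-like polarizable continuum model of acetonitrile that comes to -7.3 kcal/mol. The calculation adds a reaction energy in electronic energy between the separate, relaxed molecules of the two sides at ωB97M-V/def2-TZVP//B3LYP-D3(BJ)/ma-def2-SVP (with p functions on hydrogen) in a conductor-like polarizable continuum model of acetonitrile that comes to -2.4 kcal/mol. The blind forecast of 6.0 kcal/mol for the reaction energy in electronic energy between the separate, relaxed molecules of the two sides at ωB97M-V/def2-TZVP//B3LYP-D3(BJ)/ma-def2-SVP (with p functions on hydrogen) in a conductor-like polarizable continuum model of acetonitrile lies 8.4 kcal/mol over the calculated value.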